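`FC(F)(F)[C:8]([CH:9]=[CH2:5])=[CH2:6].COC(=O)[C:7](Br)=[CH2:3]`

Read the drawn structures first. The same second molecule serves both reactions, `[CH2:3]=[C:7](Br)C(=O)OC`: its C7 carries a bromine and an ester group, and C3 is its methylene end. The other molecule is a diene with C5 and C6 as its two ends and with C9 and C8 inside. In `[CH2:5]=[CH:9][C:8](=[CH2:6])C(F)(F)F` a trifluoromethyl group sits on C8; in `[CH2:5]=[CH:9][C:8](=[CH2:6])C` a methyl group sits there. That group is the one change. Two bonds form, C5-C7 and C6-C3, and the product is a six-membered ring. C7-C3 drops to a single bond, C5-C9 and C8-C6 each drop to a single bond too, and C9-C8 rises to a double bond. So the varied group stands on a reacting atom that gets no new partner of its own, right next to C6, which does.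

The forecaster reasoned that the ester and the bromine would pull electron density out of the second molecule. It pictured the filled orbital of the diene meeting the empty orbital of that molecule. The forecaster reasoned that a methyl group on C8 would push density into the diene and raise its filled orbital. A trifluoromethyl group should do the opposite, lowering that orbital and widening the gap between the two. The forecaster concluded that the methyl member would have the lower barrier, and it guessed a size for the gap.

Energies now. Barriers are counted from the separated molecules; unless something else is named they are given in electronic energy, in the gas phase, at ωB97M-V/def2-TZVP//B3LYP-D3(BJ)/def2-SVP. The members are compared by their exo transition states, and the endo ones are left out. The blind forecast that the methyl member would have the lower barrier does not hold: the barrier in electronic energy above the separated molecules at ωB97M-V/def2-TZVP//B3LYP-D3(BJ)/def2-SVP in the gas phase for the methyl member, 17.4 kcal/mol, is higher than that for the trifluoromethyl member, 16.2 kcal/mol. On the size of the gap, the blind forecast of 3.5 kcal/mol for the gap by which the methyl member would lie below the other, both barriers taken in electronic energy above the separated molecules at ωB97M-V/def2-TZVP//B3LYP-D3(BJ)/def2-SVP in the gas phase, came out 4.7 kcal/mol too large. In the calculation, the barrier in electronic energy above the separated molecules at ωB97M-V/def2-TZVP//B3LYP-D3(BJ)/def2-SVP in the gas phase of the trifluoromethyl member lies 1.2 kcal/mol below that of the methyl member.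

Next, each transition state, one bond at a time. Bond orders are Wiberg bond orders in the IAO basis, at B3LYP-D3(BJ)/def2-SVP. C6 stands beside the changed group, so C6-C3 is the bond to ask about, and then C5-C7 at the other end of the diene. C6-C3 is further along than C5-C7 at the transition state of the trifluoromethyl member, and C6-C3 is further along than C5-C7 at the transition state of the methyl member. The transition state is early in both members. Now the two members side by side. The two members are about the same in the mean share of their change in bond order that the two forming bonds have made, the share of its change in bond order that C5-C7 has made, the share of its change in bond order that C6-C3 has made and the synchronicity, all at the transition state.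

The step ends at the ring, `COC(=O)[C@]1(Br)CC=C(C(F)(F)F)CC1` for the trifluoromethyl member and `COC(=O)[C@@]1(Br)CC=C(C)CC1` for the methyl member. The reaction energy in electronic energy between the separate, relaxed molecules of the two sides at ωB97M-V/def2-TZVP//B3LYP-D3(BJ)/def2-SVP in the gas phase for the methyl member, -51.0 kcal/mol, is higher than that for the trifluoromethyl member, -53.3 kcal/mol.

One last pair of barriers: the barrier in electronic energy above the separated molecules at B3LYP-D3(BJ)/def2-SVP in the gas phase for the trifluoromethyl member, 8.8 kcal/mol, is lower than that for the methyl member, 10.2 kcal/mol.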